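In propanal, `O=[CH:5][CH2:1][CH3:4]`, the central carbon C1 carries the methyl carbon C4, the hydrogen H1, a further hydrogen that takes no part, and the carbonyl carbon C5. C5 in turn bears the aldehyde hydrogen H5 and the doubly bonded oxygen. The products are methane, `[CH4:4]`, and ketene, `O=[C:5]=[CH2:1]`. Comparing the drawings gives the list of changes. C4-C1 breaks and C1-H1 breaks, while C4-H1 forms, so the methyl group leaves with a hydrogen taken from the very carbon it was attached to. C5-H5 breaks and C1-H5 forms, so the aldehyde hydrogen changes place between neighbouring carbons. C1-C5, drawn single in the reactant, rises to a double bond in ketene.

The forecaster reasoned that no good leaving group and no charge stabilisation would help here. It reasoned that one carbon-carbon bond and two carbon-hydrogen bonds would all have to be loosened in a single transition state, and that the new bonds would repay this cost only late. The barrier was therefore expected to be very high. The forecaster pictured H5 as bridging C5 and C1 at the transition state. It reasoned that C1-H5 should still be quite long because C1 would be giving up H1 and C4 while the new double bond was unfinished. The forecaster thought that C5-H5 would already be appreciably stretched, and it judged that this breaking bond would be further advanced than the forming C1-H5.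

The data set of Grambow, Pattanaik and Green gives the saddle point and the energies at B97-D3/def2-mSVP: electronic energies with zero-point energy in the gas phase, each side as the set optimised it, the molecules of a side together as one complex. Ours, at B3LYP-D3(BJ)/def2-SVP on the set's geometries, are the bond orders (Wiberg, IAO basis), the IAO charges and any energy named at that level. The set checked that the motion of the imaginary mode fits the bonds that change, and it reports no path followed down from the saddle point.

The geometry of the saddle point shows lengths of 1.18 Å for C4-H1 and 1.87 Å for C1-H5 and 1.46 Å for C1-H1 and 1.16 Å for C5-H5 and 2.43 Å for C4-C1 at the transition state. For the methyl carbon these values stand beside a C4-C1 distance of 1.53 Å in the reactant. On the shifting hydrogen and its new partner: the blind forecast of 1.48 Å for C1-H5 at the transition state came out 0.39 Å too short. On the same hydrogen and its old partner: the forecast of 1.34 Å for C5-H5 came out 0.18 Å too long. The bond orders tell how far each change has come. For the methane part, C4-C1 stands at 75% of its change in bond order, C1-H1 stands at 70% of its change in bond order, and C4-H1 stands at 69% of its change in bond order. For the hydrogen shift, C5-H5 stands at 17% of its change in bond order, and C1-H5 stands at 12% of its change in bond order. On these two bonds to H5: the blind forecast that C5-H5 would be further along than C1-H5 at the transition state does not hold: C5-H5 and C1-H5 are about equally far along at the transition state. Between the two parts of the step, C4-C1 is further along than C5-H5 at the transition state, and at the transition state, C4-H1 is further along than C1-H5. The bond between the two ketene carbons has a bond order of 1.41 for C1-C5 at the transition state. The spread among the bonds is expressed by a synchronicity of 0.65 at the transition state, and on average the several forming and breaking bonds stand at 48% of their change in bond order at the transition state. On the position as a whole, the saddle point is central.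

How high is the saddle point? The calculation gives a 77.8 kcal/mol barrier above the reactant. On this height: the blind forecast of 91.0 kcal/mol for the barrier came out 13.2 kcal/mol too high. For the two sides the calculation gives a 10.3 kcal/mol reaction energy. For the way back it gives a reverse barrier above the products' complex that comes to 67.5 kcal/mol.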